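Question: what happens at the reacting atoms of this step, and what does its barrier come to? The ring of atoms in which the bonds change is read from the reaction as drawn, `CC(C)/[CH:7]=[S+:3]/[O-:9].C/[CH:2]=[CH:5]/C>>CC(C)[C@@H:7]1[S:3][O:9][C@H:5](C)[C@H:2]1C`: at the saddle point it holds five reacting atoms, C7, S3, O9, C5 and C2. The step drawn here, read from left to right, is a 1,3-dipolar cycloaddition of a sulfine (a thiocarbonyl oxide) to an alkene. This sulfine has two forms, and this step starts from the one with the larger group on carbon across from the oxygen; its barrier and reaction energy count from that form alone.

The sulfine is a chain of three atoms, C7, S3 and O9. C7 bears one hydrogen and an isopropyl group and is doubly bonded to S3; S3 carries a formal positive charge and is singly bonded to O9, which carries a formal negative charge. The alkene has a double bond between C2 and C5. Each of these two carbons bears one hydrogen and one methyl group, and the two methyl groups are drawn trans across the double bond. Two bonds form: C7-C2 joins the carbon end of the sulfine to the alkene, and O9-C5 joins its oxygen end to the alkene. C7-S3 drops to a single bond, and C2-C5 drops to a single bond. The new ring of the product is saturated, with sulfur and oxygen adjacent and no formal charge on either; C7 now bears its isopropyl group and hydrogen, C2 and C5 each their methyl group and hydrogen, and all three carbons are drawn as stereocentres.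

One level throughout, B3LYP-D3(BJ)/def2-SVP, geometries and harmonic frequencies included; 298.15 K, ideal gases at 1 atm each; in this class two molecules meet at the saddle point; each barrier is taken from the separated molecules. Three terms lead from the electronic barrier to the free energy of activation: zero-point energy, thermal enthalpy, and minus the temperature times the entropy, each as a change. This step's barrier: 8.7 kcal/mol in electronic energy, 23.1 kcal/mol in free energy; the correction is +14.4 kcal/mol. +13.6 kcal/mol is the entropy term by itself: where two molecules moved and turned freely, one unit does so at the saddle point, and the rest has become vibration. Four in five of 491 counted steps of the class show a correction from +14.0 kcal/mol to +15.8 kcal/mol, median +14.9 kcal/mol; this step's correction lies inside that range. For a further step of the class: its electronic barrier plus 14.9 kcal/mol, margin 0.9 kcal/mol: enough in at least four of five counted steps. For this step the sum is 23.6 kcal/mol, the computed barrier 23.1 kcal/mol: a gap of 0.5 kcal/mol, inside the margin. Oxidised sulfur needs a larger basis than def2-SVP. On the same geometries the more reliable ωB97M-V/def2-TZVP gives this step an electronic barrier of 19.2 kcal/mol.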